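`O=[C:4]=[CH2:8].C[C:9](C)=[C:5]=O`

The question is what this step joins, which bonds change between its labelled atoms, and what margin belongs on a further step of its class. On the left, the reacting carbon C8 of the unsubstituted ketene `O=[C:4]=[CH2:8]` bears two hydrogens, and the reacting carbon C9 of the dimethyl ketene `C[C:9](C)=[C:5]=O` bears two methyl groups. On the right stands `C[C:9]1(C)[C:4](=O)[CH2:8][C:5]1=O`, a four-membered carbon ring with two ketone groups and two methyl groups. As drawn, from left to right, this step is a [2+2] cycloaddition of two ketenes to a cyclobutane-1,3-dione. The central carbons are C4 and C5, each double-bonded to an oxygen and to its end carbon, C8 and C9 respectively. Two bonds form between the molecules: C8-C5 is a new bond from the methylene end of the unsubstituted ketene to the central carbon of the dimethyl ketene, and C4-C9 is a new bond from the central carbon of the unsubstituted ketene to the methyl-bearing end of the dimethyl ketene. C8-C4 drops to a single bond, and C9-C5 drops to a single bond. A reaction energy is the difference between the separate, relaxed molecules of the two sides; one set of geometries, optimised at B3LYP-D3(BJ)/def2-SVP, serves both levels; the comparison is of electronic energies in the gas phase. At B3LYP-D3(BJ)/def2-SVP this step's reaction energy is -28.7 kcal/mol; at B3LYP-D3(BJ)/def2-TZVP it is -22.3 kcal/mol; that is a shift of +6.4 kcal/mol. In this class, with 52 steps counted, the shift has a median of +6.9 kcal/mol, eight of ten from +6.0 kcal/mol to +8.0 kcal/mol; this step, one of those counted, lies inside that span. For a further step in this class, add 6.9 kcal/mol to the value at B3LYP-D3(BJ)/def2-SVP, and the result estimates its reaction energy at B3LYP-D3(BJ)/def2-TZVP, allowing 1.1 kcal/mol (how far the span above reaches from its median); such a margin covers the move from one level to the other and says nothing of the error left at the second. This step by the rule: -28.7 kcal/mol plus 6.9 kcal/mol comes to -21.8 kcal/mol; the value computed at B3LYP-D3(BJ)/def2-TZVP is -22.3 kcal/mol, 0.5 kcal/mol away, inside the margin. This step's reaction energy is better taken from ωB97M-V/def2-TZVP, which on the same geometries gives -28.8 kcal/mol.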